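Two methyl groups sit on one end of the ketene and an acetyl group sits on one end of the alkyne in `C[C:2](C)=[C:5]=O.CC(=O)[C:9]#[CH:8]>>CC(=O)[C:9]1=[CH:8][C:5](=O)[C:2]1(C)C`. As drawn, from left to right, this step is a [2+2] cycloaddition of a ketene with an alkyne to a cyclobutenone. On the left, the ketene is `C[C:2](C)=[C:5]=O`: the carbon with the methyl groups is C2, and the other reacting carbon, C5, is the one that holds the oxygen. C2 and C5 share a double bond. The other molecule on the left is the alkyne `CC(=O)[C:9]#[CH:8]`, with its triple bond between C8 and C9. C8 is the end carbon and carries the one hydrogen of the alkyne unit, while C9 is the inner carbon and carries the acetyl group. On the right stands a single molecule, the cyclobutenone `CC(=O)[C:9]1=[CH:8][C:5](=O)[C:2]1(C)C`, whose ring is made of four carbon atoms. Two bonds are new on the product side, and each runs between the two starting molecules: C2-C9 forms, and C5-C8 forms. The carbon with the two methyl groups is now bonded to the carbon with the acetyl group, and the carbon with the oxygen is bonded to the carbon with the hydrogen. C2-C5 drops to a single bond. C8-C9 drops to a double bond, which is the one carbon-carbon double bond of the ring. C5 is now a ring ketone carbon.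

The level is B3LYP-D3(BJ)/def2-SVP in the gas phase, for geometries and harmonic frequencies too; the class is one in which two molecules become one; for both reaction energies the reactant side's energy is taken off the product side's: a difference between the separate, relaxed molecules of the two sides. The electronic reaction energy of this step, -48.7 kcal/mol, becomes -44.7 kcal/mol with zero-point energy: the correction amounts to +4.0 kcal/mol. Every vibration keeps some energy even at absolute zero, its zero-point energy; where two molecules join, part of their translation and rotation turns into new vibrations, which add to the product side's zero-point energy. Class aside, over 22,029 computed steps in which two molecules become one, none larger than 28 non-hydrogen atoms, the correction has a median of +4.5 kcal/mol, and four in five lie between +3.4 kcal/mol and +5.6 kcal/mol; without a class to go by, the estimate is the electronic reaction energy plus 4.5 kcal/mol, give or take 1.1 kcal/mol. That count is mostly of cycloadditions, though, and a whole class of any kind can lie outside its margin. Counting this class alone, 76 steps give a median correction of +4.0 kcal/mol, four in five between +3.5 kcal/mol and +5.2 kcal/mol; this step's own correction lies inside that range. The reaction energy with zero-point energy of a further step of this class is estimated by its electronic reaction energy plus 4.0 kcal/mol, the margin being 1.2 kcal/mol (how far that range reaches from its median); such a margin covers the correction alone and says nothing of how accurate either reaction energy is. Here the rule by the count of molecules yields -44.2 kcal/mol and the calculation -44.7 kcal/mol: a gap of 0.5 kcal/mol, inside that rule's margin of 1.1 kcal/mol. The class's rule on this step: -48.7 kcal/mol plus 4.0 kcal/mol gives -44.7 kcal/mol, which is the computed value to the tenth; on this step the class's rule is the closer of the two.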